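`Cl/[CH:9]=[CH:8]/[CH:5]=[CH2:7].COC(=O)[C:2](F)=[CH2:1]`

Six atoms make up the ring in which the bonds change at the saddle point: C7, C5, C8 and C9 of the diene `C=C/C=C/Cl`, and C1 and C2 of the alkene `C=C(F)C(=O)OC`. The labelled reaction is `Cl/[CH:9]=[CH:8]/[CH:5]=[CH2:7].COC(=O)[C:2](F)=[CH2:1]>>COC(=O)[C@@:2]1(F)[CH2:7][CH:5]=[CH:8][C@H:9](Cl)[CH2:1]1`. C9 carries the chlorine, and C7 is the methylene end of the diene. C2 carries both the fluorine and the ester group, and C1 is the methylene end of the alkene. Two bonds form, C7-C2 and C9-C1. Within the diene, C7-C5 drops to a single bond and C8-C9 drops to a single bond, while C5-C8 rises to a double bond. C2-C1 drops to a single bond as well. The product `COC(=O)[C@@]1(F)CC=C[C@H](Cl)C1` is a cyclohexene with two stereocentres. The saddle point located for this case is the exo one, with the diene s-cis.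

The structures say which bonds change; they are silent on what the change costs. How high is the barrier, and how does its value depend on the level at which the energy is evaluated? The saddle point and the minima on both sides were optimised at B3LYP-D3(BJ)/def2-SVP, and each of the other two levels enters as single points on those structures. On conventions, what follows is electronic energy at B3LYP-D3(BJ)/def2-SVP in the gas phase wherever nothing else is named, with each barrier counted from the separated molecules.

For this exo saddle point, the barrier in electronic energy above the separated molecules in the gas phase, always with the saddle point and the minima on both sides as optimised at B3LYP-D3(BJ)/def2-SVP, comes to 12.8 kcal/mol at B3LYP-D3(BJ)/def2-SVP, 15.3 kcal/mol at M06-2X/6-31G(d) and 19.1 kcal/mol at ωB97M-V/def2-TZVP. Each of the other levels is then placed beside the geometry's own. To begin with the one that uses the Pople-type basis, set against B3LYP-D3(BJ)/def2-SVP, M06-2X/6-31G(d)//B3LYP-D3(BJ)/def2-SVP raises the barrier, counted from the separated molecules, by 2.6 kcal/mol, both in electronic energy in the gas phase. The same level yields a -53.1 kcal/mol reaction energy in electronic energy between the separate, relaxed molecules of the two sides at M06-2X/6-31G(d)//B3LYP-D3(BJ)/def2-SVP in the gas phase, to be read beside a -47.4 kcal/mol reaction energy in electronic energy between the separate, relaxed molecules of the two sides at B3LYP-D3(BJ)/def2-SVP in the gas phase. With the triple-zeta level, set against B3LYP-D3(BJ)/def2-SVP, ωB97M-V/def2-TZVP//B3LYP-D3(BJ)/def2-SVP raises the barrier, counted from the separated molecules, by 6.3 kcal/mol, both in electronic energy in the gas phase. What is established concerns these three levels and this one saddle point only, and the remaining quantity is a -49.2 kcal/mol reaction energy in electronic energy between the separate, relaxed molecules of the two sides at ωB97M-V/def2-TZVP//B3LYP-D3(BJ)/def2-SVP in the gas phase.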